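Notes to self on the twelve-member series. The drawing to keep in mind is the 4-bromophenyl member: `C[C:3]#[N+:6][CH-:9]/[CH:1]=[C:7](/c1ccc(Br)cc1)[CH3:2]>>C/[CH:3]=[N:6]/[CH:9]=[CH:1]\[C:7](c1ccc(Br)cc1)=[CH2:2]`. Read it from the left. C3 carries a methyl group and a triple bond to nitrogen, which bears a formal plus charge. That nitrogen is bonded to C9, which bears the formal minus charge. C9 is bonded to C1, and C1 is double-bonded to C7. C7 carries two groups: the methyl carbon C2, which holds H2, and the group that varies.

The step moves H2 from one end of this chain to the other: H2-C3 forms and H2-C2 breaks. In the drawn product C2-C7 rises to a double bond, C1-C9 rises to a double bond, C7-C1 drops to a single bond, C3-N6 drops to a double bond, and the formal charges are gone.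

The varied group sits next to the carbon giving up H2 and four bonds away from C3. Sorting by the atom bonded to C7, seven members have a substituted phenyl ring there. In the 4-bromophenyl, 4-chlorophenyl, 4-fluorophenyl and 4-nitrophenyl members the substituent stands opposite the ring carbon bonded to C7. The 3-fluorophenyl and 3-methoxyphenyl members have it two ring carbons away from that one, and the 2-fluorophenyl member has it on the neighbouring ring carbon. Oxygen is bonded to C7 in the isopropoxy and trimethylsiloxy members, and nitrogen in the nitro member. The tert-butyl and dimethoxymethyl members have a saturated carbon there.

Open questions: how high is each barrier, what goes along with it, and how evenly is H2 handed over?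

Convention for everything below: unless the sentence names something else, read every energy as electronic energy at ωB97M-V/def2-TZVP on geometries from B3LYP-D3(BJ)/def2-SVP in the gas phase and every barrier as measured from the minimum at the reactant end of the path.

Phenyl rings first: the barrier in electronic energy above the minimum at the reactant end of the path at ωB97M-V/def2-TZVP//B3LYP-D3(BJ)/def2-SVP in the gas phase for the 3-methoxyphenyl member, 12.1 kcal/mol, and that for the 4-fluorophenyl member, 11.8 kcal/mol, are about the same. The next phenyl pair: the barrier in electronic energy above the minimum at the reactant end of the path at ωB97M-V/def2-TZVP//B3LYP-D3(BJ)/def2-SVP in the gas phase for the 3-fluorophenyl member, 12.0 kcal/mol, and that for the 4-chlorophenyl member, 11.9 kcal/mol, are about the same. Now a phenyl ring set against oxygen on C7: the barrier in electronic energy above the minimum at the reactant end of the path at ωB97M-V/def2-TZVP//B3LYP-D3(BJ)/def2-SVP in the gas phase for the isopropoxy member, 14.1 kcal/mol, is higher than that for the 4-bromophenyl member, 11.8 kcal/mol. The second oxygen case gets a phenyl partner too: the barrier in electronic energy above the minimum at the reactant end of the path at ωB97M-V/def2-TZVP//B3LYP-D3(BJ)/def2-SVP in the gas phase for the 4-nitrophenyl member, 11.8 kcal/mol, is lower than that for the trimethylsiloxy member, 12.9 kcal/mol. Nitrogen on C7 goes beside the ring with fluorine on the neighbouring carbon: the barrier in electronic energy above the minimum at the reactant end of the path at ωB97M-V/def2-TZVP//B3LYP-D3(BJ)/def2-SVP in the gas phase for the nitro member, 13.6 kcal/mol, and that for the 2-fluorophenyl member, 12.9 kcal/mol, are about the same. Two groups are left, each bonded to C7 through a saturated carbon. One comes with a 13.4 kcal/mol barrier in electronic energy above the minimum at the reactant end of the path at ωB97M-V/def2-TZVP//B3LYP-D3(BJ)/def2-SVP in the gas phase for the tert-butyl member. The other comes with a 14.1 kcal/mol barrier in electronic energy above the minimum at the reactant end of the path at ωB97M-V/def2-TZVP//B3LYP-D3(BJ)/def2-SVP in the gas phase for the dimethoxymethyl member. Over all twelve, the calculation spans a range of 2.3 kcal/mol between the lowest and the highest value of the barrier in electronic energy above the minimum at the reactant end of the path at ωB97M-V/def2-TZVP//B3LYP-D3(BJ)/def2-SVP in the gas phase in the series.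

Does the reaction energy go along with the barrier here?

Among the twelve members, in fourteen of the nineteen pairs that differ in both, the lower barrier in electronic energy above the minimum at the reactant end of the path at ωB97M-V/def2-TZVP//B3LYP-D3(BJ)/def2-SVP in the gas phase goes with the lower reaction energy between the minima at the two ends of the path, in the other five with the higher: the two do not go one way together; in fifteen further pairs the barrier differs though the reaction energy does not.

Now on to the transition structures themselves. The bond orders are of Wiberg's kind, in the IAO basis and the charges are IAO charges, at B3LYP-D3(BJ)/def2-SVP. The transition state is central in all twelve members.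

Which of the two bonds to H2 has come further, with a phenyl ring on C7 and with oxygen there? H2-C2 and H2-C3 are about equally far along at the transition state of the 4-bromophenyl member, and at the transition state of the isopropoxy member, H2-C2 and H2-C3 are about equally far along.

How far have they got in those two? On average the two forming and breaking bonds stand at 42% of their change in bond order at the transition state of the 4-bromophenyl member. On average the two forming and breaking bonds stand at 44% of their change in bond order at the transition state of the isopropoxy member.

And the distance from H2 to C3, with the nitro member added? The optimised structures show H2-C3 measuring 1.44 Å at the transition state of the 4-bromophenyl member, H2-C3 measuring 1.43 Å at the transition state of the isopropoxy member and H2-C3 measuring 1.41 Å at the transition state of the nitro member.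

One quantity remains for all twelve, the charge on the carbon giving up H2. In rising order of the charge on C2 at the transition state: the isopropoxy member, -0.39 e, and the trimethylsiloxy member, -0.39 e, about the same; the 3-fluorophenyl member, -0.36 e, and the 3-methoxyphenyl member, -0.36 e, and the 4-bromophenyl member, -0.36 e, and the 4-chlorophenyl member, -0.36 e, and the 4-fluorophenyl member, -0.36 e, and the dimethoxymethyl member, -0.36 e, and the tert-butyl member, -0.36 e, and the 2-fluorophenyl member, -0.35 e, and the 4-nitrophenyl member, -0.35 e, and the nitro member, -0.35 e, about the same.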